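In `C/C=[C:1](/[NH2+:9]OC)[O-:2].[OH2:8]>>C/C=[C:1](/[NH:9]OC)[OH:2].[OH2:8]`, C1 carries O2, drawn with a negative formal charge, and N9, drawn with a positive formal charge. N9 bears two hydrogens, one of them H9, and a methoxy group. C1 is also double-bonded to a carbon that carries a methyl group. On the right of the arrow, O2 is a hydroxyl oxygen bearing the former H8, and N9 keeps one hydrogen and the methoxy group. Both formal charges are gone there.

As drawn, from left to right, this step is a proton transfer step of an addition of a nitrogen nucleophile to a heterocumulene (the proton moves in the zwitterion over one relay molecule).

Partner A is `C/C=[C:1](\[O-:2])[NH2+:9]OC`, which bears C1, O2, H9 and N9, and partner B is `[OH2:8]`, which bears H8 and O8.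

Reading the labels across the arrow settles what has to change. H9 leaves N9 for O8, and H8 leaves O8 for O2. So two bonds form, H9-O8 and O2-H8, and two break, H9-N9 and O8-H8.

Does an intermediate stand between the two sides, or does the relay pass in one stretch? The path has a single stage.

How long are the four bonds at the top of that path? The optimised transition state has lengths of 1.41 Å for H9-O8 and 1.15 Å for O2-H8 and 1.16 Å for H9-N9 and 1.29 Å for O8-H8 at the transition state. For comparison, the two breaking bonds begin at an H9-N9 distance of 1.05 Å at the reactant end of the path and an O8-H8 distance of 1.00 Å. The two new bonds end at an H9-O8 distance of 0.98 Å at the product end of the path and an O2-H8 distance of 0.99 Å.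

Lengths alone leave open how far each bond has come, and a second measure is needed: by bond order is meant the Wiberg bond order in the IAO basis, by charge the IAO charge, at B3LYP-D3(BJ)/ma-def2-SVP (with p functions on hydrogen). For the proton H9, H9-O8 has covered 29% of the way to its product bond order at the transition state, and H9-N9 has covered 27% of the way to its product bond order. Along the path H9-O8 and H9-N9 change together. For the proton H8, O2-H8 has covered 58% of the way to its product bond order at the transition state, and O8-H8 has covered 55% of the way to its product bond order. Along the path O2-H8 and O8-H8 change together. How do the two new bonds stand against each other? At the transition state, H9-O8 is less advanced than O2-H8.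

Where, then, does the transition state lie between the two ends? On average the four forming and breaking bonds stand at 43% of their change in bond order at the transition state, and the saddle point is central.

Which partner gives electrons on the way there? Partner A has given up 0.15 e of charge at the transition state, and partner B has taken up 0.15 e of charge at the transition state.

How high is the barrier? Unless something else is named, barriers are counted from the separated molecules and given in electronic energy, in a conductor-like polarizable continuum model of water, at ωB97M-V/def2-TZVP//B3LYP-D3(BJ)/ma-def2-SVP (with p functions on hydrogen); the geometries were optimised in that medium too. The separated molecules face a barrier that comes to 1.0 kcal/mol above the separated molecules, in electronic energy at ωB97M-V/def2-TZVP//B3LYP-D3(BJ)/ma-def2-SVP (with p functions on hydrogen) in a conductor-like polarizable continuum model of water. Once the two partners sit in their complex, they face a barrier that comes to 8.5 kcal/mol above the complex of the two partners, in electronic energy at ωB97M-V/def2-TZVP//B3LYP-D3(BJ)/ma-def2-SVP (with p functions on hydrogen) in a conductor-like polarizable continuum model of water.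

What does it cost to bend each partner into shape? The electronic distortion energy of partner B at B3LYP-D3(BJ)/ma-def2-SVP (with p functions on hydrogen) in a conductor-like polarizable continuum model of water, 33.7 kcal/mol, is larger than that of partner A, 9.5 kcal/mol. Between the two distorted partners, the calculation finds an electronic interaction energy of -43.7 kcal/mol between the two distorted partners at the transition state at B3LYP-D3(BJ)/ma-def2-SVP (with p functions on hydrogen) in a conductor-like polarizable continuum model of water.

Where does the step end? It closes with a reaction energy of -13.1 kcal/mol between the separate, relaxed molecules of the two sides, in electronic energy at ωB97M-V/def2-TZVP//B3LYP-D3(BJ)/ma-def2-SVP (with p functions on hydrogen) in a conductor-like polarizable continuum model of water.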